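I read the bonds off `C[C:1]#[N+:2][S-:8].CCN(C)[C:5]#[N:9]>>CCN(C)[c:5]1[s:8][n:2][c:1](C)[n:9]1`: C1-N9 forms and S8-C5 forms. Nothing breaks as drawn. C1-N2 and N9-C5 are triple bonds on the left and ring bonds on the right. The partner `C[C:1]#[N+:2][S-:8]` brings C1 and S8 as its two ends. The cyano group brings C5 and N9. The product has a five-membered ring.

Now the one change. The ethyl member starts from `CCN(C)[C:5]#[N:9]`, the isopropyl member from `CC(C)N(C)[C:5]#[N:9]`. Ethyl becomes isopropyl on the amine nitrogen. That nitrogen is bonded to C5, and C5 gains a bond. The amine nitrogen gains none. I place the varied group one atom away from C5. Everything else in the two reactions is identical.

What does this do to the barrier? In which direction does it go, and by how much? What happens at the transition state? I commit to no answer and go to the energies. What follows is electronic energy at ωB97M-V/def2-TZVP on geometries from B3LYP-D3(BJ)/def2-SVP in the gas phase wherever nothing else is named, with each barrier counted from the separated molecules. In the calculation, going from the ethyl member to the isopropyl member raises the barrier in electronic energy above the separated molecules at ωB97M-V/def2-TZVP//B3LYP-D3(BJ)/def2-SVP in the gas phase by 1.5 kcal/mol, from 5.4 kcal/mol to 6.9 kcal/mol.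

Now I look at the two transition states. Bond orders are Wiberg bond orders in the IAO basis, at B3LYP-D3(BJ)/def2-SVP. I take S8-C5 next. It ends at C5, the atom beside the amine nitrogen. How long is it in each member, and what share of its change in bond order has it made? Then C1-N9, at the other end of the cyano group. I ask the same two things of it. In the optimised structures, the two members are about the same in the C1-N9 distance, the S8-C5 distance, the share of its change in bond order that C1-N9 has made and the share of its change in bond order that S8-C5 has made, all at the transition state.

Within each member, which new bond has come further, C1-N9 or S8-C5? C1-N9 and S8-C5 are about equally far along at the transition state of the ethyl member. C1-N9 and S8-C5 are about equally far along at the transition state of the isopropyl member. Where on the path do these saddle points stand? The transition state is early in both members.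

I move on to the end of the step, the finished ring. As computed, the reaction energy in electronic energy between the separate, relaxed molecules of the two sides at ωB97M-V/def2-TZVP//B3LYP-D3(BJ)/def2-SVP in the gas phase for the isopropyl member, -63.7 kcal/mol, is higher than that for the ethyl member, -64.9 kcal/mol.

I still have a second pair of barriers to look at. The calculation has them too: the barrier in electronic energy above the separated molecules at B3LYP-D3(BJ)/def2-SVP in the gas phase for the ethyl member, 1.8 kcal/mol, is lower than that for the isopropyl member, 3.0 kcal/mol.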